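A careful reader begins with the drawing and takes nothing else on trust: `C[C:9]#[N+:1][S-:2].C[C:6](C)=[CH:4]CC#N>>C[C:9]1=[N:1][S:2][C:6](C)(C)[C@@H:4]1CC#N`. C9 bears a methyl group and is triple-bonded to N1, which is bonded to S2; N1 carries a formal positive charge and S2 a formal negative one. In the other molecule, C4 and C6 share the double bond. C6 bears two methyl groups, while C4 bears one hydrogen and a methylene group that ends in the cyano group. As drawn, from left to right, this step is a 1,3-dipolar cycloaddition of a nitrile sulfide to an alkene. The new bonds are C9-C4 and S2-C6, C4-C6 drops to a single bond, and C9-N1 is drawn double in the product. The product holds a five-membered ring.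

How high is the saddle point between these two ends? And is that height one number, or does it depend on what is meant by energy, on the level and on the medium? The question needs a convention before it can be answered: energies are given in electronic energy at ωB97M-V/def2-TZVP//B3LYP-D3(BJ)/def2-SVP in the gas phase, unless something else is named, and a barrier is counted from the separated molecules. On that footing, the step faces a barrier of 10.9 kcal/mol in electronic energy above the separated molecules at ωB97M-V/def2-TZVP//B3LYP-D3(BJ)/def2-SVP in the gas phase.

What has to be known next is how the kind of energy bears on this figure. With vibrational ground states included, the calculation reaches a barrier of 11.8 kcal/mol in electronic energy with zero-point energy above the separated molecules at ωB97M-V/def2-TZVP//B3LYP-D3(BJ)/def2-SVP in the gas phase. What about enthalpy? The saddle point stands at a barrier of 11.2 kcal/mol in enthalpy above the separated molecules at ωB97M-V/def2-TZVP//B3LYP-D3(BJ)/def2-SVP in the gas phase. And free energy? Here the step meets a barrier of 24.1 kcal/mol in free energy (harmonic, 1 atm) above the separated molecules at ωB97M-V/def2-TZVP//B3LYP-D3(BJ)/def2-SVP in the gas phase.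

That figure treats every vibration as harmonic, and a sceptic asks what the soft ones do. The treatment of low modes after Grimme gives each vibration an entropy between that of a harmonic oscillator and that of a free rotor, closer to the rotor the softer the vibration, while zero-point energy and enthalpy stay harmonic. This treatment yields a barrier of 24.4 kcal/mol in free energy (low modes after Grimme, 1 atm) above the separated molecules at ωB97M-V/def2-TZVP//B3LYP-D3(BJ)/def2-SVP in the gas phase.

The standard state is one more choice to check. Harmonic modes now give a barrier of 22.2 kcal/mol in free energy (harmonic, 1 M) above the separated molecules at ωB97M-V/def2-TZVP//B3LYP-D3(BJ)/def2-SVP in the gas phase. Low modes after Grimme give a barrier of 22.5 kcal/mol in free energy (low modes after Grimme, 1 M) above the separated molecules at ωB97M-V/def2-TZVP//B3LYP-D3(BJ)/def2-SVP in the gas phase.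

Does the electronic energy itself depend on the method, with the geometries left alone? Keeping the structures of the saddle point and of the minima on both sides as B3LYP-D3(BJ)/def2-SVP gave them, the barrier in electronic energy above the separated molecules in the gas phase is 5.7 kcal/mol at B3LYP-D3(BJ)/def2-SVP, 17.3 kcal/mol at B3LYP/6-31G(d), 10.1 kcal/mol at ωB97X-D/def2-SVP, 13.4 kcal/mol at ωB97X-D/def2-TZVP and 10.9 kcal/mol at ωB97M-V/def2-TZVP. How far does each of these stand from the level that produced the geometries? Set against B3LYP-D3(BJ)/def2-SVP, B3LYP/6-31G(d)//B3LYP-D3(BJ)/def2-SVP raises the barrier, counted from the separated molecules, by 11.6 kcal/mol, both in electronic energy in the gas phase. Two further comparisons remain. Set against B3LYP-D3(BJ)/def2-SVP, ωB97X-D/def2-SVP//B3LYP-D3(BJ)/def2-SVP raises the barrier, counted from the separated molecules, by 4.4 kcal/mol, both in electronic energy in the gas phase. Set against B3LYP-D3(BJ)/def2-SVP, ωB97X-D/def2-TZVP//B3LYP-D3(BJ)/def2-SVP raises the barrier, counted from the separated molecules, by 7.7 kcal/mol, both in electronic energy in the gas phase.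

The last thing to test is the medium, with two continuum models for each of two solvents. Going from the gas phase to a conductor-like polarizable continuum model of acetonitrile at B3LYP-D3(BJ)/def2-SVP, in electronic energy, raises the barrier, counted from the separated molecules, by 5.3 kcal/mol. Going from the gas phase to the SMD (solvation model based on density) continuum model of acetonitrile at B3LYP-D3(BJ)/def2-SVP, in electronic energy, raises the barrier, counted from the separated molecules, by 6.1 kcal/mol. Going from the gas phase to a conductor-like polarizable continuum model of toluene at B3LYP-D3(BJ)/def2-SVP, in electronic energy, raises the barrier, counted from the separated molecules, by 2.8 kcal/mol. Going from the gas phase to the SMD (solvation model based on density) continuum model of toluene at B3LYP-D3(BJ)/def2-SVP, in electronic energy, raises the barrier, counted from the separated molecules, by 4.3 kcal/mol.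

Where does the step lead? The calculation finds a -31.0 kcal/mol reaction energy in electronic energy between the minima at the two ends of the path at B3LYP-D3(BJ)/def2-SVP in the gas phase. The step has a -39.5 kcal/mol reaction energy in electronic energy between the minima at the two ends of the path at ωB97M-V/def2-TZVP//B3LYP-D3(BJ)/def2-SVP in the gas phase.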